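As drawn, `Cl/[CH:6]=[CH:7]/[CH:9]=[CH2:3].COc1ccccc1[CH:4]=[O:8]>>COc1ccccc1[C@H:4]1[C@H:6](Cl)[CH:7]=[CH:9][CH2:3][O:8]1` puts a chlorine on C6, at one end of the diene. The other end, C3, is a plain methylene end. On the aldehyde side, C4 bears the aryl ring, whose methoxy group stands on the ring carbon next to the one holding C4, and O8 is the carbonyl oxygen. C6-C4 forms and C3-O8 forms, so a ring of six atoms closes. C4-O8 drops to a single bond, C6-C7 and C9-C3 drop to single bonds, and C7-C9 rises to a double bond.

The step drawn here, read from left to right, is a hetero-Diels-Alder reaction of a diene with a heterodienophile.

The forecaster reasoned that a carbonyl group would be a poor partner for a simple diene without an acid. The forecaster judged that the chlorine on C6 would give a weak electronic match. The forecaster expected a barrier a little above that of a plain carbon-only case because the carbonyl partner would be unactivated. The forecaster reasoned that swapping a carbon-oxygen pi bond and a carbon-carbon pi bond for two new single bonds would be downhill. It expected less gain than in an all-carbon case because the carbon-oxygen double bond would be strong.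

Now the height of the climb. What follows is electronic energy at ωB97M-V/def2-TZVP on geometries from B3LYP-D3(BJ)/def2-SVP in the gas phase, with each barrier counted from the separated molecules, wherever nothing else is named. The transition state computed for this step is the exo one. The calculation finds a barrier that comes to 27.9 kcal/mol in electronic energy above the separated molecules at ωB97M-V/def2-TZVP//B3LYP-D3(BJ)/def2-SVP in the gas phase. The blind forecast of 31.0 kcal/mol for the barrier in electronic energy above the separated molecules at ωB97M-V/def2-TZVP//B3LYP-D3(BJ)/def2-SVP in the gas phase came out 3.1 kcal/mol too high.

Zero-point energy comes next, with a barrier that comes to 29.6 kcal/mol in electronic energy with zero-point energy above the separated molecules at ωB97M-V/def2-TZVP//B3LYP-D3(BJ)/def2-SVP in the gas phase. Enthalpy brings a barrier that comes to 28.8 kcal/mol in enthalpy above the separated molecules at ωB97M-V/def2-TZVP//B3LYP-D3(BJ)/def2-SVP in the gas phase. The free energy of activation is the free-energy difference between the saddle point and the separated starting molecules, the quantity that governs the rate of the step. Free energy opens with a barrier that comes to 43.3 kcal/mol in free energy (harmonic, 1 atm) above the separated molecules at ωB97M-V/def2-TZVP//B3LYP-D3(BJ)/def2-SVP in the gas phase. The other standard state brings a barrier that comes to 41.4 kcal/mol in free energy (harmonic, 1 M) above the separated molecules at ωB97M-V/def2-TZVP//B3LYP-D3(BJ)/def2-SVP in the gas phase. Treating the low modes differently yields a barrier that comes to 44.2 kcal/mol in free energy (low modes after Grimme, 1 atm) above the separated molecules at ωB97M-V/def2-TZVP//B3LYP-D3(BJ)/def2-SVP in the gas phase. With both of these choices made, the saddle point stands at a barrier that comes to 42.3 kcal/mol in free energy (low modes after Grimme, 1 M) above the separated molecules at ωB97M-V/def2-TZVP//B3LYP-D3(BJ)/def2-SVP in the gas phase.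

Now hold the structures and swap the method. Keeping the structures of the saddle point and of the minima on both sides as B3LYP-D3(BJ)/def2-SVP gave them, the barrier in electronic energy above the separated molecules in the gas phase is 21.5 kcal/mol at B3LYP-D3(BJ)/def2-SVP, 24.5 kcal/mol at M06-2X/6-31G(d), 30.7 kcal/mol at ωB97X-D/def2-TZVP and 27.9 kcal/mol at ωB97M-V/def2-TZVP. Taken one at a time, going from B3LYP-D3(BJ)/def2-SVP to M06-2X/6-31G(d)//B3LYP-D3(BJ)/def2-SVP, in electronic energy in the gas phase, raises the barrier, counted from the separated molecules, by 3.0 kcal/mol. In the same way, going from B3LYP-D3(BJ)/def2-SVP to ωB97X-D/def2-TZVP//B3LYP-D3(BJ)/def2-SVP, in electronic energy in the gas phase, raises the barrier, counted from the separated molecules, by 9.2 kcal/mol.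

Last comes a continuum around the molecules. Going from the gas phase to a conductor-like polarizable continuum model of acetonitrile at B3LYP-D3(BJ)/def2-SVP, in electronic energy, raises the barrier, counted from the separated molecules, by 2.4 kcal/mol. Likewise, going from the gas phase to the SMD (solvation model based on density) continuum model of acetonitrile at B3LYP-D3(BJ)/def2-SVP, in electronic energy, raises the barrier, counted from the separated molecules, by 1.7 kcal/mol. For the other solvent, going from the gas phase to a conductor-like polarizable continuum model of toluene at B3LYP-D3(BJ)/def2-SVP, in electronic energy, raises the barrier, counted from the separated molecules, by 1.3 kcal/mol. With the second model, going from the gas phase to the SMD (solvation model based on density) continuum model of toluene at B3LYP-D3(BJ)/def2-SVP, in electronic energy, raises the barrier, counted from the separated molecules, by 1.3 kcal/mol.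

Then there is where the step leads. The path ends with a reaction energy of -16.0 kcal/mol in electronic energy between the minima at the two ends of the path at B3LYP-D3(BJ)/def2-SVP in the gas phase. The calculation returns a reaction energy of -20.9 kcal/mol in electronic energy between the minima at the two ends of the path at ωB97M-V/def2-TZVP//B3LYP-D3(BJ)/def2-SVP in the gas phase. The step delivers a reaction energy of -24.3 kcal/mol in electronic energy between the separate, relaxed molecules of the two sides at ωB97M-V/def2-TZVP//B3LYP-D3(BJ)/def2-SVP in the gas phase. The blind forecast of -17.0 kcal/mol for the reaction energy in electronic energy between the separate, relaxed molecules of the two sides at ωB97M-V/def2-TZVP//B3LYP-D3(BJ)/def2-SVP in the gas phase came out 7.3 kcal/mol too high.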